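Bonds to make and break, read off the labels in `[BH3-:9][NH3+:4].FC(F)(F)[C:6](c1ccccc1Cl)=[O:5]>>[BH2:9][NH2:4].FC(F)(F)[C@@H:6](c1ccccc1Cl)[OH:5]`: H4-O5 and H9-C6 form, H4-N4 and B9-H9 break. So two hydrogens change owners.

Left side, ammonia borane: N4 carries three hydrogens and a formal plus, B9 carries three hydrogens and a formal minus. H4 is one of the nitrogen's hydrogens, H9 one of the boron's. Right side: N4 and B9 keep two hydrogens each, and both formal charges are gone. B9-N4 is one line in both drawings, so the drawing alone tells me nothing about it.

Now the other partner, a ketone. C6 is the carbonyl carbon, double-bonded to O5. Its two remaining substituents are a trifluoromethyl group and a benzene ring, with chlorine on the ring carbon next to the one attached to C6. Count that ring: six carbons, one chlorine. As drawn, both substituents stay on C6 unchanged.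

Note the pairing, easy to mix up later: the nitrogen's hydrogen goes to oxygen, the boron's hydrogen goes to carbon. H9 lands on C6, H4 lands on O5, and C6-O5 drops to a single bond. O5 ends as a hydroxyl oxygen. C6 ends with four different groups: O5, the former H9, the trifluoromethyl group and the chlorinated ring. The product is drawn as one enantiomer, with C6 as its stereocentre.

So the hydrogens start on the neighbouring atoms N4 and B9 and finish on the neighbouring atoms O5 and C6. All of these changes belong to the same step: two molecules in, two molecules out, one saddle point between them.

How high is that saddle point?

Energies are electronic, at B3LYP-D3(BJ)/def2-SVP; the barrier is counted from the complex of the two partners; each number in a solvent rests on single points at the gas-phase geometries and is set against the gas phase; 0.5 kcal/mol or less counts as about the same.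

The calculation gives the step a barrier of 6.6 kcal/mol in the gas phase.

In acetonitrile the conductor-like model raises the barrier by 2.6 kcal/mol and SMD raises it by 3.8 kcal/mol.

In toluene the conductor-like model raises the barrier by 1.4 kcal/mol and SMD raises it by 1.6 kcal/mol.

Acetonitrile leaves the barrier 1.2 kcal/mol above where toluene leaves it, both in the conductor-like model.

Charges are IAO charges.

The named atoms are the six at the reacting core as drawn, H4 and N4, H9 and B9, O5 and C6: H4-N4 and B9-H9 break, H4-O5 and H9-C6 form, and C6-O5 drops to a single bond.

Signs aside, the named atoms bear 0.11 e less charge at the transition state than at the reactant end of the path.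

Of every 100 steps computed alike whose named atoms bear over 0.10 e less charge, signs aside, at the transition state, acetonitrile in the conductor-like model lowers the barrier in 31, leaves it about the same in 35 and raises it in 34: this step is one of the 34 with the higher barrier; in SMD acetonitrile raises this step's barrier.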